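`COC(=O)[N-:1]/[N+:4](C)=[N:9]/C.CC(=O)O[CH:5]=[CH2:6]`

At the saddle point of this step, the reacting atoms N1, N4, N9, C5 and C6 form a ring of five atoms, in the reaction `COC(=O)[N-:1]/[N+:4](C)=[N:9]/C.CC(=O)O[CH:5]=[CH2:6]>>COC(=O)[N:1]1[N:4](C)[N:9](C)[C@@H:5](OC(C)=O)[CH2:6]1`. As drawn, from left to right, this step is a 1,3-dipolar cycloaddition of an azimine to an alkene. The azimine `C/[N:9]=[N+:4](\C)[N-:1]C(=O)OC` offers the chain N1, N4, N9: N1 carries the ester group and a formal negative charge, N4 carries a methyl group and a formal positive charge, and N9 carries a methyl group and is drawn double-bonded to N4. The alkene `[CH2:6]=[CH:5]OC(C)=O` has the acetoxy group on C5, while C6 is its methylene end. Reading the two sides of the drawing, two bonds form: N9-C5 and N1-C6. N9-N4 drops to a single bond, and C5-C6 drops to a single bond. The transition state is exo, with acetoxy as the reference group. The saddle point and the minima on both sides were optimised at B3LYP-D3(BJ)/def2-SVP, and every other level is a single point on those geometries. How high is the barrier at each level, and how far does each single-point number stand from that of the geometry's own level?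

For the energies that now come, the level is B3LYP-D3(BJ)/def2-SVP in the gas phase and the energies are given in electronic energy, unless something else is named; a barrier is counted from the separated molecules. The saddle point stands at a 2.3 kcal/mol barrier in electronic energy above the separated molecules at B3LYP-D3(BJ)/def2-SVP in the gas phase. The first single point assigns it an 8.9 kcal/mol barrier in electronic energy above the separated molecules at ωB97X-D/6-311+G(d,p)//B3LYP-D3(BJ)/def2-SVP in the gas phase. With a change of basis set alone, the next entry is an 11.7 kcal/mol barrier in electronic energy above the separated molecules at ωB97X-D/def2-TZVP//B3LYP-D3(BJ)/def2-SVP in the gas phase. A change of functional on that basis set brings a 9.0 kcal/mol barrier in electronic energy above the separated molecules at ωB97M-V/def2-TZVP//B3LYP-D3(BJ)/def2-SVP in the gas phase.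

Now the product side. The level of the geometries assigns the step a -46.9 kcal/mol reaction energy in electronic energy between the separate, relaxed molecules of the two sides at B3LYP-D3(BJ)/def2-SVP in the gas phase. The first single point yields a -48.6 kcal/mol reaction energy in electronic energy between the separate, relaxed molecules of the two sides at ωB97X-D/6-311+G(d,p)//B3LYP-D3(BJ)/def2-SVP in the gas phase. The second basis set yields a -45.6 kcal/mol reaction energy in electronic energy between the separate, relaxed molecules of the two sides at ωB97X-D/def2-TZVP//B3LYP-D3(BJ)/def2-SVP in the gas phase. The last single point comes to a -48.5 kcal/mol reaction energy in electronic energy between the separate, relaxed molecules of the two sides at ωB97M-V/def2-TZVP//B3LYP-D3(BJ)/def2-SVP in the gas phase.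

What remains is the size of each shift of the barrier, taken in the same sequence of levels. For the first single point, in electronic energy in the gas phase, the change from B3LYP-D3(BJ)/def2-SVP to ωB97X-D/6-311+G(d,p)//B3LYP-D3(BJ)/def2-SVP raises the barrier, counted from the separated molecules, by 6.6 kcal/mol. Turning to the second basis set, in electronic energy in the gas phase, the change from B3LYP-D3(BJ)/def2-SVP to ωB97X-D/def2-TZVP//B3LYP-D3(BJ)/def2-SVP raises the barrier, counted from the separated molecules, by 9.4 kcal/mol. For the last single point, in electronic energy in the gas phase, the change from B3LYP-D3(BJ)/def2-SVP to ωB97M-V/def2-TZVP//B3LYP-D3(BJ)/def2-SVP raises the barrier, counted from the separated molecules, by 6.7 kcal/mol.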